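In `C[C:7]#[N+:1][CH-:3]/[C:8](C)=[N:9]/c1cccc(C#N)c1>>C[c:7]1[n:1][cH:3][c:8](C)[n:9]1-c1cccc(C#N)c1`, a methyl group sits on C7 and a second methyl group on C8, and N9 carries an aryl ring with a cyano group meta to the point of attachment. The step drawn here, read from left to right, is a ring closure of a C-imidoyl nitrile ylide to an imidazole.

The reactant is an open chain of five heavy atoms running from C7 to N9. C7 is triply bonded to N1, which bears a formal positive charge. N1 is joined by a single bond to C3, a carbon with one hydrogen and a formal negative charge. C3 is singly bonded to C8, and C8 is doubly bonded to N9. The two ends of this chain, C7 and N9, are the atoms that must meet, and the one bond drawn as new is C7-N9, which closes the ring of the product. The product is a five-membered ring holding two nitrogens, and no atom in it bears a formal charge. N9 is now bonded to three atoms: C7, C8 and the aryl carbon. In a drawing with localised bonds, C8-N9 drops to a single bond, C3-C8 rises to a double bond, and C7-N1 stands as a double bond where the reactant has a triple bond. In the product, C7 lies between N1 and N9, and C8 lies between C3 and N9, which places the two methyl-bearing carbons on either side of the aryl-bearing nitrogen.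

Every barrier is taken from the reactant at its lowest located minimum; the structures are the gas-phase ones throughout, and a solvent model is laid on them in single-point calculations; the barriers told here are electronic energies, all at B3LYP-D3(BJ)/def2-SVP. For this step the calculation gives a barrier of 1.7 kcal/mol in the gas phase and of 2.3 kcal/mol in a conductor-like polarizable continuum model of toluene; the shift with the change of medium is +0.6 kcal/mol. Among the steps counted for the class, 64 in all, eight of ten shifts lie from +0.2 kcal/mol to +0.8 kcal/mol, around a median of +0.5 kcal/mol; this step, itself counted, lies within that span. Should a further step of the class come up, the barrier in the gas phase plus 0.5 kcal/mol serves as the estimate of the one in the conductor-like model of toluene, the margin being 0.3 kcal/mol, the span's greatest distance from the median; the margin is on the shift alone, not on how true the continuum model is; the margin of this class is larger than half of its median shift (0.3 kcal/mol against 0.5 kcal/mol): in eight of ten counted steps the barrier shifts the same way, by +0.2 kcal/mol at one end and +0.8 kcal/mol at the other. Worked through for this step, 1.7 kcal/mol plus 0.5 kcal/mol equals 2.2 kcal/mol; in the conductor-like model of toluene the calculation finds 2.3 kcal/mol, and that leaves 0.1 kcal/mol, inside the margin; the barrier in the gas phase, left as it is, lies 0.6 kcal/mol from the value computed in the conductor-like model of toluene.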